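Notes to self on the double hydrogen shift in `C=C([CH2:1][NH2:8])[C:6](N)=[O:7]`, forecast first and calculation after.

On seeing the structures, the forecaster thought of one motion in which two hydrogens cross the molecule and nothing falls off. What can be read from the drawing: H1 sits on C1 and H8 sits on N8, and across from them is the amide carbonyl made of C6 and O7. C1-H1 breaks and C6-H1 forms. N8-H8 breaks and O7-H8 forms. In the drawn product `[H]/[N:8]=[CH:1]/C(=C)[CH:6](N)[OH:7]`, C1-N8 rises to a double bond and C6-O7 drops to a single bond. The labelled version, for keeping the atoms apart, is `C=C([C:6](N)=[O:7])[CH2:1][NH2:8]>>[H]/[N:8]=[CH:1]/C(=C)[CH:6](N)[OH:7]`.

Now the reasoning behind the guesses. The forecaster reasoned that the two hydrogens would travel through different surroundings. It pictured H8 moving between nitrogen and oxygen inside a roomy cycle, and it thought that this transfer should be geometrically easy. For H1 the forecaster pictured a tight passage between two carbons that are separated by only one atom of the skeleton. Such a shift across a carbon skeleton was expected to be costly in itself, and the forecaster thought that coupling it to the other transfer would not take that cost away. The forecaster also argued that the amide would give up its stabilisation on going to the product, so that the product should lie above the reactant and the barrier should be pushed up further. From all this a large barrier was expected.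

For the geometry, the forecaster expected H1 to stand roughly midway between C1 and C6, with the new bond to C6 still long because, in the forecaster's view, the skeleton could not bring the two carbons close. H8 was expected to be the more advanced of the two hydrogens, with a correspondingly short contact to O7. The forecaster reasoned that a late proton transfer weighed against a midway transfer of H1 should give a central transition state.

On to the calculation, geometry first. The reacting atoms form a ring of six atoms at the saddle point. For reference, the optimised structures have C1-H1 at 1.11 Å at the reactant end of the path and N8-H8 at 1.02 Å. The new carbon-hydrogen contact comes out as C6-H1 at 1.54 Å at the transition state. The forecast of 1.45 Å for C6-H1 came out 0.09 Å too short, which counts as a hit. The bond that H1 is leaving is found as C1-H1 at 1.98 Å. That puts H1 nearer to C6 than to C1, past the roughly midway position that was forecast. For the other hydrogen, the saddle point shows O7-H8 at 1.53 Å and N8-H8 at 1.09 Å. As for that oxygen contact, the forecast of 1.25 Å for O7-H8 came out 0.28 Å too short.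

Next question: how far has each bond come? A convention to note: by bond order is meant the Wiberg bond order in the IAO basis, by charge the IAO charge, at B3LYP-D3(BJ)/def2-SVP. On the H1 side, C1-H1 has made 79% of its change in bond order at the transition state, and C6-H1 has made 47% of its change in bond order. On the H8 side, N8-H8 has made 26% of its change in bond order, and O7-H8 has made 23% of its change in bond order. The guess that H8 would be the more advanced of the two hydrogens does not hold. The sequence of the two forming bonds is worth writing down: along the path O7-H8 lags behind C6-H1. The two skeleton bonds that change order are found as C1-N8 with a bond order of 1.57 at the transition state and C6-O7 with a bond order of 1.37. The charge of the migrating H1 goes from 0.10 e on H1 at the reactant end of the path to -0.15 e on H1 at the transition state. Over the whole set, on average the four forming and breaking bonds stand at 44% of their change in bond order. Where that puts the saddle point on the path: the blind forecast that the transition state would be central holds: this is a central transition state.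

Finally the energies. Convention, once: what follows is electronic energy at ωB97M-V/def2-TZVP on geometries from B3LYP-D3(BJ)/def2-SVP in the gas phase wherever nothing else is named, with each barrier counted from the minimum at the reactant end of the path. Between the two minima the calculation gives an 18.2 kcal/mol reaction energy in electronic energy between the minima at the two ends of the path at ωB97M-V/def2-TZVP//B3LYP-D3(BJ)/def2-SVP in the gas phase. The climb to the saddle point is a barrier in electronic energy above the minimum at the reactant end of the path at ωB97M-V/def2-TZVP//B3LYP-D3(BJ)/def2-SVP in the gas phase that comes to 79.3 kcal/mol. The blind forecast of 60.0 kcal/mol for the barrier in electronic energy above the minimum at the reactant end of the path at ωB97M-V/def2-TZVP//B3LYP-D3(BJ)/def2-SVP in the gas phase came out 19.3 kcal/mol too low.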